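One bond has to be made and one has to be broken in `C1COC([C:7]([O:8][CH2:6][C:9]#[CH:5])=[CH2:1])O1>>C1COC([C:7](=[O:8])[CH2:1][CH:5]=[C:9]=[CH2:6])O1`. C1-C5 forms. O8-C6 breaks. The step drawn here, read from left to right, is a propargyl Claisen-type [3,3]-sigmatropic rearrangement to an allene.

The reactant `[CH:5]#[C:9][CH2:6][O:8][C:7](=[CH2:1])C1OCCO1` is an ether with two different carbon substituents on O8. On one side O8 is joined to C7, a carbon of a carbon-carbon double bond whose other end, C1, is a terminal methylene carbon with two hydrogens. C7 also bears a five-membered dioxolane ring, attached through the ring carbon that lies between the two ring oxygens; that carbon carries one hydrogen. On the other side O8 is joined to C6, a methylene carbon, and C6 is joined to C9, the inner carbon of a terminal alkyne. C9 is triply bonded to C5, which bears one hydrogen. The bonds of the dioxolane ring stay as drawn throughout the step. At the saddle point the reacting atoms C1, C7, O8, C6, C9 and C5 form a ring of six atoms.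

Beside the bond that forms and the bond that breaks, C1-C7 drops to a single bond, C7-O8 rises to a double bond, C6-C9 rises to a double bond, and C9-C5, a triple bond in the reactant, is a double bond in the product.

The product `[CH2:6]=[C:9]=[CH:5][CH2:1][C:7](=[O:8])C1OCCO1` has two new groups: a ketone at C7, which keeps the dioxolane ring, and an allene running through C5, C9 and C6. C1 is now a methylene carbon linking the ketone to the allene, and C6 is a terminal methylene carbon with no bond to oxygen.

B3LYP-D3(BJ)/def2-SVP, gas phase, for energies, geometries and harmonic frequencies alike; in this class one molecule passes through the saddle point, and both barriers count from the reactant at its lowest located minimum. Added here is the change in zero-point energy, the energy that a molecule's vibrations keep even at absolute zero. 25.2 kcal/mol in electronic energy, 23.7 kcal/mol with zero-point energy: a correction of -1.5 kcal/mol. In the 177 reactions counted for this class the median correction is -1.8 kcal/mol, four in five from -2.0 kcal/mol to -1.1 kcal/mol. A margin of 0.7 kcal/mol around the electronic barrier less 1.8 kcal/mol took in at least four in five of these reactions: keep it for a further reaction. Here: 23.4 kcal/mol with the median correction, 23.7 kcal/mol by the calculation: 0.3 kcal/mol apart, inside the margin.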